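`O=[C:9]1[O:5][CH2:7][C@H:2]1c1ccccn1>>O=[C:9]=[O:5].c1ccc([CH:2]=[CH2:7])nc1`

`O=[C:9]1[O:5][CH2:7][C@H:2]1c1ccncc1>>O=[C:9]=[O:5].c1cc([CH:2]=[CH2:7])ccn1`

One class holds both reactions shown: taken from left to right as drawn, either one is a loss of carbon dioxide from a beta-lactone ([2+2] cycloreversion to an alkene). The 2-pyridyl member and the 4-pyridyl member share a four-membered ring on the left-hand side, closed by C2, C7, O5 and C9: C9 is the carbonyl carbon, O5 the ring oxygen, C7 a methylene carbon, and C2 a carbon bearing one hydrogen and the pyridyl group. Each left-hand side is one molecule and each right-hand side is two: carbon dioxide, which holds C9 and O5, and an alkene, which holds C2 and C7. The four-membered ring is gone on the right-hand side. In both reactions C2-C9 and C7-O5 break. No new pair of atoms is joined; C2-C7 rises to a double bond, and O5-C9 rises to a double bond. The group changed from one member to the other is the pyridyl group. It stands directly on C2, an atom whose bonds change, on both sides of each reaction. In the 2-pyridyl member the ring nitrogen is next to the pyridyl carbon bonded to C2; in the 4-pyridyl member it stands opposite that carbon across the six-membered ring.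

A difference of 1.0 kcal/mol or less is too close to call; above that, the lower reaction energy is the more negative or less positive one; neither the kind of energy nor the medium changes: each number is an electronic reaction energy in the gas phase; for both members the reaction energy is taken between the separate, relaxed molecules of the two sides, right-hand side less left-hand side; the four numbers rest on the structures optimised at B3LYP-D3(BJ)/def2-SVP. The reaction energies at B3LYP-D3(BJ)/def2-SVP are -13.0 kcal/mol (the 2-pyridyl member) and -14.6 kcal/mol (the 4-pyridyl member); the difference comes to 1.6 kcal/mol, and the lower value belongs to the 4-pyridyl member. At ωB97M-V/def2-TZVP the reaction energy of the 2-pyridyl member is -11.4 kcal/mol and that of the 4-pyridyl member -13.0 kcal/mol: a difference of 1.6 kcal/mol, and the 4-pyridyl member lies lower. The difference, the 4-pyridyl member's reaction energy less the 2-pyridyl member's, is what a formal exchange would cost or give: the 4-pyridyl member's reaction forwards together with the 2-pyridyl member's backwards. On going from B3LYP-D3(BJ)/def2-SVP to ωB97M-V/def2-TZVP the reaction energy of the 2-pyridyl member shifts by +1.6 kcal/mol, the one of the 4-pyridyl member by +1.6 kcal/mol; the difference is -1.6 kcal/mol both times: unchanged to the tenth. From 106 reactions of this class 196 pairs were formed and counted: the median sizes are 1.2 kcal/mol for the shift of a reaction energy and 0.5 kcal/mol for the change of a difference; in eight pairs out of ten the change stays at 0.9 kcal/mol or less; of 140 pairs with a lower member at B3LYP-D3(BJ)/def2-SVP, that member is still the lower at ωB97M-V/def2-TZVP in 132, the other one in none, and the call is too close in 8; the pairs counted for the class include this pair. In the case of one more pair from this class, estimate the difference at ωB97M-V/def2-TZVP by the one at B3LYP-D3(BJ)/def2-SVP; eight times out of ten the two lie within 0.9 kcal/mol; the ranking is kept in 132 of 140 ranked pairs; a difference changes by 0.5 kcal/mol in the median, a reaction energy on its own shifts by 1.2 kcal/mol: at least twice as much; whether either level is right in itself, these counts do not say. In this pair the difference is the same to the tenth at both settings, within the rule's 0.9 kcal/mol; at B3LYP-D3(BJ)/def2-SVP as at ωB97M-V/def2-TZVP, the lower reaction energy belongs to the 4-pyridyl member.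

How often such an estimate holds was counted on some computed cases of the class; for further cases it may hold less often.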